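Problem as set: the hydroxy-substituted five-membered cyclic ether `O[C@H]1CCOC1` opens to the open-chain aldehyde `CCOCC=O` in one step, `C1OC[C@@H:6]([OH:7])[CH2:2]1>>C(OC[CH:6]=[O:7])[CH3:2]`. How high is the barrier, and how long are C2-H7, O7-H7 and C6-C2 at the transition state? Convention for the answer: unless something else is named, an energy here is an electronic energy with zero-point energy at ωB97X-D3/def2-TZVP in the gas phase, and a barrier is counted from the reactant as the data set optimised it. The energies at ωB97X-D3/def2-TZVP are those of the data set of Grambow, Pattanaik and Green; the set checked that the motion of the imaginary mode fits the bonds that change and reports no path followed down from the saddle point; bond orders, charges and any energy named at B3LYP-D3(BJ)/def2-SVP are ours, on the data set's geometries.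

Solution. Read the structures. In the reactant, C6 carries the hydroxyl group O7-H7 and is bonded to the ring methylene C2. In the product, C6 is an aldehyde carbon, C2 is a methyl carbon at the end of an ethyl ether, and the ring is gone. So O7-H7 breaks, C6-C2 breaks, C2-H7 forms, and O7-C6 rises to a double bond. The reacting atoms O7, C6, C2 and H7 close a ring of four atoms at the saddle point.

What does a four-membered hydrogen transfer cost? The forecaster reasoned that so tight a ring gives the shared hydrogen poor overlap with both of its partners, so it expected a very costly step. It thought that opening the five-membered ring and the growing carbonyl on C6 would trim the cost only slightly. The forecaster judged the ring ether oxygen to be a weak spectator. It therefore guessed a barrier somewhat below the hardest fragmentations of simple alcohols.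

For this case the calculation gives an 82.7 kcal/mol barrier in electronic energy with zero-point energy at ωB97X-D3/def2-TZVP in the gas phase (above the reactant as the data set optimised it). On the height: the blind forecast of 78.0 kcal/mol for the barrier in electronic energy with zero-point energy at ωB97X-D3/def2-TZVP in the gas phase (above the reactant as the data set optimised it) came out 4.7 kcal/mol too low. The two sides are set apart by a reaction energy of 6.6 kcal/mol in electronic energy with zero-point energy at ωB97X-D3/def2-TZVP in the gas phase (between the two sides as the data set optimised them). For the way back the calculation gives a 76.0 kcal/mol reverse barrier in electronic energy with zero-point energy at ωB97X-D3/def2-TZVP in the gas phase (above the product as the data set optimised it).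

Where does H7 sit at the saddle point? The forecaster pictured the hydrogen roughly in the middle between O7 and C2, and it guessed that H7 would stand a little closer to the oxygen than to the carbon.

The references are an O7-H7 distance of 0.96 Å in the reactant as the data set optimised it and a C2-H7 distance of 1.09 Å in the product as the data set optimised it. At the saddle point the calculation gives a C2-H7 distance of 1.35 Å at the transition state and an O7-H7 distance of 1.36 Å. For the new bond to carbon, the forecast of 1.42 Å for C2-H7 came out 0.07 Å too long, which counts as a hit. For the bond to oxygen, the forecast of 1.28 Å for O7-H7 came out 0.08 Å too short, which counts as a hit. The mode that goes with this geometry has a single imaginary frequency of 2024i cm-1.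

The carbon-carbon bond is the third length asked for. The calculation gives a C6-C2 distance of 1.54 Å in the reactant as the data set optimised it, against a C6-C2 distance of 1.94 Å at the transition state.

How far has each bond come? A note on the measure: the bond orders are of Wiberg's kind, in the IAO basis and the charges are IAO charges, at B3LYP-D3(BJ)/def2-SVP on the data set's geometries. The calculation finds C2-H7 with a bond order of 0.29 at the transition state, O7-H7 with a bond order of 0.21 and C6-C2 with a bond order of 0.44. As shares of the change, C2-H7 stands at 31% of its change in bond order, and O7-H7 stands at 75% of its change in bond order. For the ring bond, C6-C2 stands at 55% of its change in bond order. Comparing the hydrogen's two bonds, at the transition state, C2-H7 is less advanced than O7-H7. The carbonyl is told by O7-C6 with a bond order of 1.18 at the transition state. Over the whole set, the three forming and breaking bonds have made 54% of their change in bond order on average, and this is a central transition state.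

Charges, for my own later reference. The reactant has C2 with a charge of -0.29 e in the reactant as the data set optimised it and H7 with a charge of 0.34 e. The saddle point has C2 with a charge of -0.44 e at the transition state and H7 with a charge of 0.39 e.

Answer: a barrier of 82.7 kcal/mol in electronic energy with zero-point energy at ωB97X-D3/def2-TZVP in the gas phase (above the reactant as the data set optimised it); C2-H7 at 1.35 Å and O7-H7 at 1.36 Å and C6-C2 at 1.94 Å at the transition state.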